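Which bonds have to be made and broken in `C/[N:2]=[C:8](\C)[O:3][C:4](=O)c1cccc([N+](=O)[O-])c1>>C[N:2]([C:8](C)=[O:3])[C:4](=O)c1cccc([N+](=O)[O-])c1`? N2-C4 forms and O3-C4 breaks. Are those two the whole change? Look at C8 with me. On the left it carries a double bond to N2 and a single bond to O3, and on the right those two are exchanged. So C8-O3 rises to a double bond and C8-N2 drops to a single bond. That gives you four bonds that change: one forms, one breaks and two change order.

What travels? The carbonyl carbon C4, with everything on it: its own oxygen and the ring of six carbons. It leaves O3 and ends on N2. Where do those two atoms stand? Both are joined to C8, so the group passes between two neighbours of one carbon.

Now count neighbours, as you can do for any drawing. N2 has two on the left, its methyl carbon and C8, and three on the right, with C4 added. O3 has two on the left, C8 and C4, and one on the right, C8. C4 has three on both sides, and so has C8: its methyl carbon, N2 and O3.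

What stays untouched? The methyl group on N2, the methyl group on C8, the carbonyl oxygen on C4 and the ring of six carbons stand unchanged on both sides. The nitro group stays in the meta position to the ring carbon that bears C4, with its two formal charges on both sides. You start from one neutral molecule and end with one neutral molecule of the same atoms, now with two carbonyl groups on one nitrogen.

What does this rearrangement cost?

Each number in a solvent rests on single points at the gas-phase geometries, in electronic energy at B3LYP-D3(BJ)/def2-SVP, and is set against the gas phase; the barrier is counted from the minimum at the reactant end of the path; up to 0.5 kcal/mol counts as about the same. The calculation gives this step a barrier of 17.7 kcal/mol in the gas phase. In the conductor-like model acetonitrile lowers the barrier by 2.0 kcal/mol and toluene lowers it by 1.1 kcal/mol. In SMD acetonitrile lowers the barrier by 2.0 kcal/mol and toluene lowers it by 1.6 kcal/mol. Which of the two continuum models is used, the conductor-like one or SMD, moves the barrier by no more than 0.5 kcal/mol for either solvent. Charges are IAO charges. The labelled atoms, as drawn, are N2, the nitrogen bearing a methyl group, C8, the carbon bearing the other methyl group, O3, the oxygen that joins C8 to C4 on the left, and C4, the carbonyl carbon on the ring of six carbons; at them N2-C4 forms, O3-C4 breaks, C8-O3 rises to a double bond and C8-N2 drops to a single bond. At the transition state the labelled atoms bear about as much charge, signs aside, as at the reactant end of the path. Of every 100 steps computed alike whose labelled atoms bear about as much charge, signs aside, at the transition state, acetonitrile in the conductor-like model lowers the barrier in 46, leaves it about the same in 36 and raises it in 18: this step is one of the 46 with the lower barrier; in SMD acetonitrile lowers this step's barrier.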